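Where can the methyl hydrogen of `[CH2:8]=[CH:3]/[C:1](=[CH:4]\[CH:7]=[CH:6]/[CH3:9])c1cccc(Cl)c1` go, onto C1 or onto C8, and how high is each barrier?

Start with the drawing, here with its atoms numbered: `Clc1cccc(/[C:1]([CH:3]=[CH2:8])=[CH:4]/[CH:7]=[CH:6]\[CH3:9])c1`. C9 is the methyl carbon at the end of the chain, and it carries H9, the hydrogen that moves. C9 sits on C6, C6 is double-bonded to C7, C7 is joined to C4, and C4 is double-bonded to C1. C1 bears two groups: the aryl ring with its chlorine, and a vinyl group made of C3 and C8, with C8 as the methylene end.

Both paths break H9-C9, and they part at the atom that receives the hydrogen. The first is the one-five hydrogen shift to Z-alkene: `C=C/[C:1](c1cccc(Cl)c1)=[CH:4]\[CH:7]=[CH:6]/[CH3:9]>>C=C[C@H:1](c1cccc(Cl)c1)/[CH:4]=[CH:7]\[CH:6]=[CH2:9]`. Here the new bond is H9-C1, C9-C6 and C7-C4 rise to double bonds, and C6-C7 and C4-C1 drop to single bonds. C1 then carries the former H9, the ring, the vinyl group and C4. The second is the one-seven hydrogen shift to EZ-alkenes: `Clc1cccc(/[C:1]([CH:3]=[CH2:8])=[CH:4]/[CH:7]=[CH:6]\[CH3:9])c1>>Clc1cccc([C:1](=[CH:3]/[CH3:8])/[CH:4]=[CH:7]\[CH:6]=[CH2:9])c1`. Here the new bond is H9-C8, and C9-C6, C7-C4 and C1-C3 rise to double bonds, while C6-C7, C4-C1 and C3-C8 drop to single bonds. C8 ends up as a methyl carbon, and the ring stays on C1, now double-bonded to C3.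

The forecaster reasoned that the longer loop through C8 would be more flexible and less pinched. It thought that H9 arriving at C1 would have to squeeze past the aryl ring and the vinyl group. It argued that C1 would become saturated, and that the ring would lose its conjugation with the chain. On the path to C8 the hydrogen should land on an open terminal carbon, and the ring should stay on a doubly bonded carbon in a conjugated chain. The forecaster expected that the path to C8 would have the lower barrier, and it guessed a size for the gap between the two.

Barriers are counted from the reactant at its lowest located minimum; unless something else is named they are given in electronic energy, in the gas phase, at ωB97M-V/def2-TZVP//B3LYP-D3(BJ)/def2-SVP. As to the direction of the shift, the blind forecast that the one-seven hydrogen shift to EZ-alkenes path would have the lower barrier holds: the barrier in electronic energy above the reactant at its lowest located minimum at ωB97M-V/def2-TZVP//B3LYP-D3(BJ)/def2-SVP in the gas phase on the one-five hydrogen shift to Z-alkene path, 42.4 kcal/mol, is higher than that on the one-seven hydrogen shift to EZ-alkenes path, 27.8 kcal/mol. The blind forecast of 10.0 kcal/mol for the gap by which the one-seven hydrogen shift to EZ-alkenes path would lie below the other, both barriers taken in electronic energy above the reactant at its lowest located minimum at ωB97M-V/def2-TZVP//B3LYP-D3(BJ)/def2-SVP in the gas phase, came out 4.6 kcal/mol too small.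

Now follow H9 to each saddle point. For the progress of its two bonds, the bond orders are of Wiberg's kind, in the IAO basis, at B3LYP-D3(BJ)/def2-SVP. The calculation finds H9-C1 at 1.45 Å and H9-C9 at 1.44 Å at the transition state of the one-five hydrogen shift to Z-alkene path. H9-C1 has covered 48% of the way to its product bond order, and H9-C9 has covered 53% of the way to its product bond order. The optimised structure on the other path has H9-C8 at 1.37 Å and H9-C9 at 1.37 Å at the transition state of the one-seven hydrogen shift to EZ-alkenes path. H9-C8 has covered 48% of the way to its product bond order, and H9-C9 has covered 52% of the way to its product bond order. H9-C9 and H9-C8 are about equally far along at the transition state of the one-seven hydrogen shift to EZ-alkenes path. Taking the two saddle points as a pair, the transition state is central in both paths.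

Next, the verdict on the fork. Set side by side, the barrier in electronic energy above the reactant at its lowest located minimum at ωB97M-V/def2-TZVP//B3LYP-D3(BJ)/def2-SVP in the gas phase of the one-five hydrogen shift to Z-alkene path lies 14.6 kcal/mol above that of the one-seven hydrogen shift to EZ-alkenes path. The one-seven hydrogen shift to EZ-alkenes path is favoured over the one-five hydrogen shift to Z-alkene path, of the paths computed. With the functional of the geometries, the barrier in electronic energy above the reactant at its lowest located minimum at B3LYP-D3(BJ)/def2-SVP in the gas phase on the one-seven hydrogen shift to EZ-alkenes path, 21.8 kcal/mol, is lower than that on the one-five hydrogen shift to Z-alkene path, 40.8 kcal/mol. On the product side, the reaction energy in electronic energy between the separate, relaxed molecules of the two sides at ωB97M-V/def2-TZVP//B3LYP-D3(BJ)/def2-SVP in the gas phase on the one-five hydrogen shift to Z-alkene path, 7.0 kcal/mol, is higher than that on the one-seven hydrogen shift to EZ-alkenes path, 0.9 kcal/mol.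

How do the two transition states compare at H9-C9? The share of its change in bond order that H9-C9 has made at the transition state of the one-seven hydrogen shift to EZ-alkenes path, 52%, and that at the transition state of the one-five hydrogen shift to Z-alkene path, 53%, are about the same. H9-C9 at the transition state of the one-seven hydrogen shift to EZ-alkenes path, 1.37 Å, is shorter than that bond at the transition state of the one-five hydrogen shift to Z-alkene path, 1.44 Å.

Does the H9-C9 distance at the transition state go along with the barrier here?

In this pair the lower barrier in electronic energy above the reactant at its lowest located minimum at ωB97M-V/def2-TZVP//B3LYP-D3(BJ)/def2-SVP in the gas phase goes with the shorter H9-C9 distance at the transition state.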